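I begin at the reactant end of the path, with the structures in front of me. The reaction as drawn is `Brc1ccc([NH2+:7][BH3-:4])cc1.C1CC1[CH:1]=[O:2]>>Brc1ccc([NH:7][BH2:4])cc1.C1CC1[CH2:1][OH:2]`. On the left stands a benzene ring with a bromine opposite the nitrogen N7. N7 holds H7, a second hydrogen and the ring. It is bonded to B4 too. B4 holds H4 and two further hydrogens. N7 bears a formal plus charge, B4 a formal minus charge. The other partner is an aldehyde. Its ring has three carbons. C1 carries that ring and one hydrogen, and it is double-bonded to O2.

As drawn, from left to right, this step is a transfer of two hydrogens from an amine borane to a carbonyl group.

Now I read the bonds off the two sides. H7 goes from N7 to O2. H4 goes from B4 to C1. So two bonds form, H7-O2 and H4-C1. Two bonds break, H7-N7 and B4-H4. C1-O2 drops to a single bond. On the right, N7 keeps one hydrogen and B4 keeps two, and both formal charges are gone. The aldehyde partner comes out as an alcohol.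

Before I put numbers on this, I fix my terms. Unless something else is named, barriers are counted from the complex of the two partners and given in electronic energy, in the gas phase, at B3LYP-D3(BJ)/def2-SVP. Bond orders are Wiberg bond orders in the IAO basis.

I watch H7 and H4 and their four bonds: H7-O2, H4-C1, H7-N7 and B4-H4. 1% into the stretch of the path in which the bonds change, the electronic energy at B3LYP-D3(BJ)/def2-SVP in the gas phase stands at 7.6 kcal/mol above the complex of the two partners; H7-O2 is 1.67 Å long (bond order 0.10), H4-C1 is 2.03 Å long (0.06), H7-N7 is 1.04 Å long (0.79), B4-H4 is 1.23 Å long (0.90).

I keep my eye on those same four and go on along the path. Where does the transition state lie? The transition state comes at 33% of the stretch of the path in which the bonds change. How high is that saddle point? The calculation gives a barrier of 14.3 kcal/mol at B3LYP-D3(BJ)/def2-SVP in the gas phase, in electronic energy, above the complex of the two partners. Beside it stands a barrier of 18.3 kcal/mol at ωB97M-V/def2-TZVP//B3LYP-D3(BJ)/def2-SVP in the gas phase, in electronic energy, above the complex of the two partners. Is this transition state early or late? Early or late is judged here by the bond orders: on average the four forming and breaking bonds have come 38% of their way at the transition state (early under 40%, late over 60%), which makes it early; the place on the way, in per cent of the stretch, is a second measure. The path has a single stage.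

I go on toward the product side. O2 and C1 are the atoms to check now, with H7 and H4 on them. 77% into the stretch of the path in which the bonds change, the electronic energy at B3LYP-D3(BJ)/def2-SVP in the gas phase stands at 4.9 kcal/mol below the complex of the two partners; H7-O2 is 0.97 Å long (bond order 0.80), H4-C1 is 1.11 Å long (0.87), H7-N7 is 1.89 Å long (0.08), B4-H4 is 1.90 Å long (0.07). From the point at 77% of that stretch the energy has 11.6 kcal/mol yet to fall to the minimum at the product end of the path. The step has a reaction energy of -16.5 kcal/mol at B3LYP-D3(BJ)/def2-SVP in the gas phase, in electronic energy, between the minima at the two ends of the path.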